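Student: What has to change in `O[CH:9]1[O:2]O[C:6]12C[O:8]2>>O[CH:9]1[O:8]C[C:6]12O[O:2]2`, and what barrier comes with it?

Tutor: C6-O2 and C9-O8 have to form, and C6-O8 and C9-O2 have to break. In this step two carbon-oxygen bonds form and two carbon-oxygen bonds break; the steps of its class, steps that start from one molecule, taken from two public data sets and computed anew, all share this pattern of bonds between the same elements. The class takes in which changing bonds share an atom and leaves out all else in a structure; in size the members go up to 9 non-hydrogen atoms.

Start with the reactant, in which two rings share C6. The four-membered ring runs through C9, O2, an unlabelled oxygen and C6, and it holds an oxygen-oxygen bond between O2 and the unlabelled oxygen. The three-membered ring runs through C6, a methylene carbon and O8. C9 carries a hydroxyl group and one hydrogen beside its two ring bonds, to O2 and to C6. C6 carries no hydrogen: its four bonds go to C9, the unlabelled oxygen, the methylene carbon and O8. O2 and O8 are each bonded to two ring atoms and carry nothing else.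

The product has a new four-membered ring of C9, O8, the methylene carbon and C6, and a new three-membered ring of C6, O2 and the unlabelled oxygen, with C6 as the shared atom. C9 now bears O8, and C6 now bears O2. At the saddle point, C6, O2, C9 and O8 form a ring of four atoms.

On geometries from B3LYP-D3(BJ)/def2-SVP throughout: electronic energies in the gas phase, with barriers from the minimum at the reactant end of the path. -0.5 kcal/mol: by so much this step's barrier moves from B3LYP/def2-SVP, 61.5 kcal/mol, to B3LYP-D3(BJ)/def2-SVP, 61.0 kcal/mol. In its class, 127 steps computed alike, the same change comes to -0.3 kcal/mol in the median and to between -0.6 kcal/mol and 0.0 kcal/mol in eight of ten: this step lies inside that span. A small median move, -0.3 kcal/mol: the allowance is what to mind; for a next step of this class computed alike, add the class's median to its barrier at B3LYP/def2-SVP and allow 0.3 kcal/mol either way for the barrier at B3LYP-D3(BJ)/def2-SVP: eight of ten or more of the counted steps lay inside. With nothing added this step's barriers at B3LYP/def2-SVP and at B3LYP-D3(BJ)/def2-SVP lie 0.5 kcal/mol apart; with the median added the sum reads 61.2 kcal/mol and misses by 0.2 kcal/mol: within the allowance. This step is itself among the 127 steps counted.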